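The ring of reacting atoms at the saddle point of `C[C:6]1=[CH:3]C[CH:5]=[CH:2]1.CC(=O)OC[CH:4]=[O:8]>>CC(=O)OC[C@@H:4]1[C@H:5]2C[C@H:3]([C:6](C)=[CH:2]2)[O:8]1` has six members: C5, C2, C6, C3, O8 and C4. As drawn, from left to right, this step is a hetero-Diels-Alder reaction of a diene with a heterodienophile. On the left stands the diene `C[C:6]1=[CH:3]C[CH:5]=[CH:2]1`, a five-membered ring with double bonds C6-C3 and C5-C2, a methyl group on C6 and a methylene carbon between C3 and C5. In its partner `CC(=O)OC[CH:4]=[O:8]`, C4 is the aldehyde carbon, doubly bonded to O8, and it carries the acetoxymethyl group. Two bonds form: C5-C4 and C3-O8. C5-C2, C6-C3 and C4-O8 each drop to a single bond, and C2-C6 rises to a double bond. In the product `CC(=O)OC[C@@H:4]1[C@H:5]2C[C@H:3]([C:6](C)=[CH:2]2)[O:8]1`, the methylene carbon bridges C3 and C5, while the methyl group stays on C6 and the acetoxymethyl group on C4. The transition state is endo, with acetoxymethyl as the reference group.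

The saddle point and the minima on both sides were optimised at B3LYP-D3(BJ)/def2-SVP, and every other level named here is a single point on those geometries. How high is the barrier at the level of the optimisation? What does the reaction energy come to? And how far do these numbers differ from one level to another?

The setting, unless another is named: electronic energy, B3LYP-D3(BJ)/def2-SVP, the gas phase, with a barrier measured from the separated molecules. The calculation yields a 13.5 kcal/mol barrier in electronic energy above the separated molecules at B3LYP-D3(BJ)/def2-SVP in the gas phase. Beside this barrier stands a reaction energy that comes to -13.5 kcal/mol in electronic energy between the separate, relaxed molecules of the two sides at B3LYP-D3(BJ)/def2-SVP in the gas phase.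

Only the basis set differs at the next level, B3LYP-D3(BJ)/def2-TZVP. Its single point delivers a 17.6 kcal/mol barrier in electronic energy above the separated molecules at B3LYP-D3(BJ)/def2-TZVP//B3LYP-D3(BJ)/def2-SVP in the gas phase. For the two sides of the reaction, the same single points give a reaction energy that comes to -6.7 kcal/mol in electronic energy between the separate, relaxed molecules of the two sides at B3LYP-D3(BJ)/def2-TZVP//B3LYP-D3(BJ)/def2-SVP in the gas phase. With B3LYP-D3(BJ)/def2-SVP as the reference, B3LYP-D3(BJ)/def2-TZVP//B3LYP-D3(BJ)/def2-SVP gives a barrier, counted from the separated molecules, that is 4.1 kcal/mol higher, in electronic energy in the gas phase.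

Another functional and another basis set appear together in M06-2X/6-31G(d). The single point on the saddle point structure brings a 15.1 kcal/mol barrier in electronic energy above the separated molecules at M06-2X/6-31G(d)//B3LYP-D3(BJ)/def2-SVP in the gas phase. The two sides of the reaction are separated by a reaction energy that comes to -20.2 kcal/mol in electronic energy between the separate, relaxed molecules of the two sides at M06-2X/6-31G(d)//B3LYP-D3(BJ)/def2-SVP in the gas phase. With B3LYP-D3(BJ)/def2-SVP as the reference, M06-2X/6-31G(d)//B3LYP-D3(BJ)/def2-SVP gives a barrier, counted from the separated molecules, that is 1.6 kcal/mol higher, in electronic energy in the gas phase.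

The remaining level, ωB97X-D/def2-TZVP, has the basis set of B3LYP-D3(BJ)/def2-TZVP and a functional of its own. Its single point on the saddle point structure comes out as a 19.8 kcal/mol barrier in electronic energy above the separated molecules at ωB97X-D/def2-TZVP//B3LYP-D3(BJ)/def2-SVP in the gas phase. The two sides of the reaction stand at a reaction energy that comes to -12.3 kcal/mol in electronic energy between the separate, relaxed molecules of the two sides at ωB97X-D/def2-TZVP//B3LYP-D3(BJ)/def2-SVP in the gas phase. With B3LYP-D3(BJ)/def2-SVP as the reference, ωB97X-D/def2-TZVP//B3LYP-D3(BJ)/def2-SVP gives a barrier, counted from the separated molecules, that is 6.3 kcal/mol higher, in electronic energy in the gas phase.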